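In `C/[C:8](C1OCCO1)=[S+:3]\[O-:6].[CH2:2]=[CH2:1]>>C[C@:8]1(C2OCCO2)[S:3][O:6][CH2:1][CH2:2]1` two new bonds have to be made: C8-C2 forms and O6-C1 forms. What gives way to make room for them? C8-S3 drops to a single bond, and C2-C1 drops to a single bond.

Look at the left side. C8 carries a methyl group and a five-membered ring with two oxygens, S3 carries the positive charge, and O6 carries the negative one. C1 and C2 are the two carbons of ethene. So the new ring of the product holds C8, S3, O6, C1 and C2. The step drawn here, read from left to right, is a 1,3-dipolar cycloaddition of a sulfine (a thiocarbonyl oxide) to an alkene.

You locate the saddle point and the minima on both sides at B3LYP-D3(BJ)/def2-SVP, and every other level here is a single point on those geometries. At the saddle point the reacting atoms form a ring of five atoms. Now two questions for you. How high is the barrier at the geometry's own level? And how far does the number differ at the other levels?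

What follows is electronic energy at B3LYP-D3(BJ)/def2-SVP in the gas phase wherever nothing else is named, with each barrier counted from the separated molecules. Start at the geometry's own level, where the calculation gives a barrier in electronic energy above the separated molecules at B3LYP-D3(BJ)/def2-SVP in the gas phase that comes to 13.0 kcal/mol. Swap only the basis set and you have a barrier in electronic energy above the separated molecules at B3LYP-D3(BJ)/def2-TZVP//B3LYP-D3(BJ)/def2-SVP in the gas phase that comes to 21.0 kcal/mol. Keep that basis set and swap the functional, and you arrive at a barrier in electronic energy above the separated molecules at PBE0-D3(BJ)/def2-TZVP//B3LYP-D3(BJ)/def2-SVP in the gas phase that comes to 19.9 kcal/mol. Swap both functional and basis set, and there stands a barrier in electronic energy above the separated molecules at M06-2X/6-31G(d)//B3LYP-D3(BJ)/def2-SVP in the gas phase that comes to 15.5 kcal/mol. Return to the geometry's basis set with one more functional, and you read a barrier in electronic energy above the separated molecules at ωB97X-D/def2-SVP//B3LYP-D3(BJ)/def2-SVP in the gas phase that comes to 17.8 kcal/mol.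

What about the two ends of the step? The same order of levels opens with a -44.8 kcal/mol reaction energy in electronic energy between the separate, relaxed molecules of the two sides at B3LYP-D3(BJ)/def2-SVP in the gas phase. Next comes a -27.1 kcal/mol reaction energy in electronic energy between the separate, relaxed molecules of the two sides at B3LYP-D3(BJ)/def2-TZVP//B3LYP-D3(BJ)/def2-SVP in the gas phase. The third entry is a -36.0 kcal/mol reaction energy in electronic energy between the separate, relaxed molecules of the two sides at PBE0-D3(BJ)/def2-TZVP//B3LYP-D3(BJ)/def2-SVP in the gas phase. After it you meet a -53.4 kcal/mol reaction energy in electronic energy between the separate, relaxed molecules of the two sides at M06-2X/6-31G(d)//B3LYP-D3(BJ)/def2-SVP in the gas phase. The row ends with a -50.3 kcal/mol reaction energy in electronic energy between the separate, relaxed molecules of the two sides at ωB97X-D/def2-SVP//B3LYP-D3(BJ)/def2-SVP in the gas phase.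

Now go back to the barrier and measure each single point against the geometry's own level, in the same order. For the basis set swap, in electronic energy in the gas phase, the change from B3LYP-D3(BJ)/def2-SVP to B3LYP-D3(BJ)/def2-TZVP//B3LYP-D3(BJ)/def2-SVP raises the barrier, counted from the separated molecules, by 8.0 kcal/mol. For the next single point, in electronic energy in the gas phase, the change from B3LYP-D3(BJ)/def2-SVP to PBE0-D3(BJ)/def2-TZVP//B3LYP-D3(BJ)/def2-SVP raises the barrier, counted from the separated molecules, by 6.9 kcal/mol. For the third, in electronic energy in the gas phase, the change from B3LYP-D3(BJ)/def2-SVP to M06-2X/6-31G(d)//B3LYP-D3(BJ)/def2-SVP raises the barrier, counted from the separated molecules, by 2.5 kcal/mol. And for the fourth, in electronic energy in the gas phase, the change from B3LYP-D3(BJ)/def2-SVP to ωB97X-D/def2-SVP//B3LYP-D3(BJ)/def2-SVP raises the barrier, counted from the separated molecules, by 4.8 kcal/mol.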